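Start with what sits on the reacting atoms in `O=C1CC[N+:7](=[CH2:9])[N-:5]1.C[C:2]#[C:1]C(F)F>>C[C:2]1=[C:1](C(F)F)[CH2:9][N:7]2CCC(=O)[N:5]21`. In the alkyne, C2 carries a methyl group and C1 carries a difluoromethyl group. The other partner is a five-membered ring with a carbonyl group. N5 has the formal negative charge and stands next to the carbonyl carbon. N7 has the formal positive charge and holds the methylene end C9 by a double bond. The step drawn here, read from left to right, is a 1,3-dipolar cycloaddition of an azomethine imine to an alkyne.

Two bonds form, C9-C1 and N5-C2. C9-N7 drops to a single bond and C1-C2 drops to a double bond. A new five-membered ring closes through C1, C2, N5, N7 and C9.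

The saddle point and the minima on both sides were optimised at B3LYP-D3(BJ)/def2-SVP, in gas phase. Each other level here is a single point on those structures. A synthetic chemist reading a barrier from a paper needs to ask which level it belongs to. How high is the barrier for this step? How far does that number differ from level to level? And what does the reaction energy come to at each level?

Unless something else is named, barriers are counted from the complex of the two partners and given in electronic energy, in the gas phase, at B3LYP-D3(BJ)/def2-SVP. As for the dispersion term, at B3LYP-D3(BJ)/def2-SVP, in electronic energy, the D3(BJ) dispersion term lowers the barrier, counted from the complex of the two partners, by 1.4 kcal/mol. For the other single point, in electronic energy in the gas phase, the change from B3LYP-D3(BJ)/def2-SVP to ωB97M-V/def2-TZVP//B3LYP-D3(BJ)/def2-SVP raises the barrier, counted from the complex of the two partners, by 1.5 kcal/mol. Now for the barrier itself: in the calculation, the barrier in electronic energy above the complex of the two partners in the gas phase, always with the saddle point and the minima on both sides as optimised at B3LYP-D3(BJ)/def2-SVP, comes to 15.4 kcal/mol at B3LYP-D3(BJ)/def2-SVP, 16.8 kcal/mol at B3LYP/def2-SVP and 16.9 kcal/mol at ωB97M-V/def2-TZVP.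

The calculation has a -50.0 kcal/mol reaction energy at B3LYP-D3(BJ)/def2-SVP in the gas phase, in electronic energy, between the minima at the two ends of the path. Next comes a -49.1 kcal/mol reaction energy at B3LYP/def2-SVP//B3LYP-D3(BJ)/def2-SVP in the gas phase, in electronic energy, between the minima at the two ends of the path. Then comes a -51.1 kcal/mol reaction energy at ωB97M-V/def2-TZVP//B3LYP-D3(BJ)/def2-SVP in the gas phase, in electronic energy, between the minima at the two ends of the path.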